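Notes to self on one step: `c1c(-c2nc(NC([C@@H](N)[NH:9][CH2:8])=O)sc2)c(n(C)c1C)C.[CH:4](C(OC)=O)=[CH2:5]>>Cn1c(C)c(-c2nc(sc2)NC(=O)[C@H]([NH:9][CH2:8][CH2:5][CH:4]C(OC)=O)N)cc1C`.

The forecaster pictured the radical at C8 attacking the terminal carbon C5 of the acrylate. It reasoned that the unpaired electron would move onto C4 and spread into the ester group. It reasoned that the lone pair on N9 would make the C8 radical electron-rich and strongly nucleophilic. The forecaster argued that methyl acrylate would be a well-matched electron-poor partner. It reasoned that charge should flow from the amino-substituted radical into the acrylate at the saddle point. It reasoned that trading a weak pi bond for a strong sigma bond should make the step clearly exothermic. It expected the ester to stabilise the product radical as well. The transition state should then be early, with a long forming bond. It expected some intrinsic barrier from the partial loss of the pi bond and from nitrogen donation fading as C8 pyramidalised. The forecaster reasoned that giving up part of the contacts between the methyl acrylate and the large substrate would add to that barrier.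

The change drawn is an attack of a carbon radical on an alkene that carries an acceptor group.

Reading the drawing: in the substrate, C8 is a methylene radical carbon bonded to N9, and N9 sits on the stereocentre that also carries a second nitrogen and the amide carbonyl. In the methyl acrylate, C4 carries the ester group and C5 is the terminal methylene carbon, joined to C4 by the double bond. C8-C5 forms, and it is the one bond drawn as forming; no bond is drawn as breaking. C5-C4 falls to a single bond in the product, and C4 bears the unpaired electron there.

Now the calculation. The geometries and energies rest on a neural network potential named OrbMol v2. On the energies, the measure is gas-phase electronic energy, from the partners' complex.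

The calculation lands on a barrier that comes to 5.4 kcal/mol. The blind guess of 7.0 kcal/mol for the barrier proved 1.6 kcal/mol too high. Next comes a reaction energy that comes to -17.3 kcal/mol between the two end minima. A single conformer and arrangement of the partners was followed, and a lower one may exist.

Geometry now, one bond at a time. Three pictures of the acrylate double bond show a C5-C4 length of 1.33 Å in the path's first minimum, C5-C4 measuring 1.36 Å at the saddle point and C5-C4 measuring 1.48 Å in the path's last minimum. Three pictures of the link to the nitrogen show an N9-C8 distance of 1.38 Å at the reactant end of the path, N9-C8 measuring 1.35 Å in the transition state and N9-C8 measuring 1.46 Å at the product end. For the new bond there are two pictures, with C8-C5 of length 1.54 Å at the path's end and C8-C5 measuring 2.33 Å at the saddle point. The forecast of 2.35 Å for C8-C5 was 0.02 Å too long. The potential imitates ωB97M-V/def2-TZVPD. The drawing leaves out a hydrogen bond from a hydrogen on nitrogen of the substrate to a carbonyl oxygen of the methyl acrylate, present at all three points.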